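What does the barrier of `C[C:3](=[CH2:2])[CH:4](O)[OH:5]>>C/[C:3]([CH2:2][OH:5])=[CH:4]\O` come to in two kinds of calculation, and what do I allow for on a next step of its sort?

C2-O5 has to be made and C4-O5 has to be broken. Sorted by what happens to the bonds, this step stands with steps that start from one molecule, from two public data sets, recomputed alike, in which likewise a carbon-oxygen bond forms, a carbon-oxygen bond breaks, a carbon-carbon single bond becomes a double bond and a carbon-carbon double bond becomes a single bond. For the class it counts which bonds change and which of them share an atom, nothing else in the molecule; no member has more than 10 non-hydrogen atoms.

The reactant is a geminal diol beside a carbon-carbon double bond: C4 bears two hydroxyl groups, one of them through O5, and one hydrogen. C4 is joined to C3, which carries a methyl group and stands in a double bond to C2, the methylene end. The hydroxyl group of O5 passes from C4 to C2, across C3. C2-C3 drops to a single bond and C3-C4 rises to a double bond. At the saddle point, C2, C3, C4 and O5 form a ring of four atoms. What is new in the product is a hydroxymethyl group on C3, with O5 on C2, and an enol at C4, which now bears one hydroxyl group and one hydrogen. As drawn, the hydroxyl group on C4 and the methyl group on C3 stand on the same side of the new double bond.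

On geometries from B3LYP-D3(BJ)/def2-SVP throughout: electronic energies in the gas phase, with barriers from the minimum at the reactant end of the path. This step's barrier reads 72.9 kcal/mol at M06-2X/def2-TZVP and 68.5 kcal/mol at ωB97M-V/def2-TZVP, a move by -4.4 kcal/mol. Over 302 steps of the class, computed alike, that change has a median of -3.6 kcal/mol; its middle eight tenths run from -4.7 kcal/mol to -2.9 kcal/mol: this step lies inside that span. The barrier at ωB97M-V/def2-TZVP of a next step computed alike is estimated by its barrier at M06-2X/def2-TZVP with the class's median added, give or take 1.1 kcal/mol: in the class itself that held for eight of ten or more of the steps. Taken as it is, this step's barrier at M06-2X/def2-TZVP misses the one at ωB97M-V/def2-TZVP by 4.4 kcal/mol; with the median added it reads 69.3 kcal/mol and misses by 0.8 kcal/mol: within the allowance. This step is one of the 302 steps counted.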